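I start from the drawing, and here is the step as drawn: `C[C:2](=[O:4])[C@H:5](c1cccnc1)[SiH3:8]>>C/[C:2]([O:4][SiH3:8])=[CH:5]\c1cccnc1`. On the left, C5 carries three groups besides C2: the silyl group through Si8, a pyridine ring joined through one of its carbons, and one hydrogen. Its neighbour C2 carries a methyl group and a double bond to O4. On the right, Si8 is bonded to O4, and C5 keeps the ring and its hydrogen.

As drawn, from left to right, this step is a 1,3-shift of a silyl group from carbon to oxygen.

I count the changes. Si8-O4 forms. Si8-C5 breaks. C5-C2 rises to a double bond, and C2-O4 drops to a single bond. That settles the bonds, and the energies are still open. How high is the saddle point on this path? Is that height one number, or does it depend on the kind of energy I quote? Where does the path end?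

I fix the convention first: unless something else is named, an energy here is an electronic energy at ωB97M-V/def2-TZVP on geometries from B3LYP-D3(BJ)/def2-SVP in the gas phase, and a barrier is counted from the reactant at its lowest located minimum. My starting number is a 24.0 kcal/mol barrier in electronic energy above the reactant at its lowest located minimum at ωB97M-V/def2-TZVP//B3LYP-D3(BJ)/def2-SVP in the gas phase.

Now I go through the kinds of energy in turn. Zero-point energy is next, and I note a 23.5 kcal/mol barrier in electronic energy with zero-point energy above the reactant at its lowest located minimum at ωB97M-V/def2-TZVP//B3LYP-D3(BJ)/def2-SVP in the gas phase. I check the shift as well. At B3LYP-D3(BJ)/def2-SVP in the gas phase, electronic energy with zero-point energy in place of electronic energy moves the barrier, counted from the reactant at its lowest located minimum, by 0.5 kcal/mol, which counts as about the same. Enthalpy comes next, and I write down a 23.0 kcal/mol barrier in enthalpy above the reactant at its lowest located minimum at ωB97M-V/def2-TZVP//B3LYP-D3(BJ)/def2-SVP in the gas phase.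

Free energy is the next kind. The free energy of activation is the free energy of the saddle point minus that of the reactant, and it is the quantity that goes into a rate. The calculation has a 24.6 kcal/mol barrier in free energy (harmonic, 1 atm) above the reactant at its lowest located minimum at ωB97M-V/def2-TZVP//B3LYP-D3(BJ)/def2-SVP in the gas phase. The low modes get their own treatment next, and I have a 24.1 kcal/mol barrier in free energy (low modes after Grimme, 1 atm) above the reactant at its lowest located minimum at ωB97M-V/def2-TZVP//B3LYP-D3(BJ)/def2-SVP in the gas phase. I check that shift too. At B3LYP-D3(BJ)/def2-SVP in the gas phase, free energy (low modes after Grimme, 1 atm) in place of electronic energy moves the barrier, counted from the reactant at its lowest located minimum, by 0.1 kcal/mol, which counts as about the same.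

The standard state is the last thing to vary. For the harmonic treatment I write a 24.6 kcal/mol barrier in free energy (harmonic, 1 M) above the reactant at its lowest located minimum at ωB97M-V/def2-TZVP//B3LYP-D3(BJ)/def2-SVP in the gas phase. For the Grimme treatment I write a 24.1 kcal/mol barrier in free energy (low modes after Grimme, 1 M) above the reactant at its lowest located minimum at ωB97M-V/def2-TZVP//B3LYP-D3(BJ)/def2-SVP in the gas phase.

That leaves the far end of the path. I note a -8.8 kcal/mol reaction energy in electronic energy between the minima at the two ends of the path at B3LYP-D3(BJ)/def2-SVP in the gas phase. The step closes on a -10.4 kcal/mol reaction energy in electronic energy between the minima at the two ends of the path at ωB97M-V/def2-TZVP//B3LYP-D3(BJ)/def2-SVP in the gas phase.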